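`C[N:5]([SiH3:8])[C:2](C1OCCO1)=[O:1]`

One bond has to be made, Si8-O1, and one has to be broken, Si8-N5, in `C[N:5]([SiH3:8])[C:2](C1OCCO1)=[O:1]>>C/[N:5]=[C:2](\C1OCCO1)[O:1][SiH3:8]`. The step drawn here, read from left to right, is a 1,3-shift of a silyl group from nitrogen to oxygen.

On the left stands an amide, `C[N:5]([SiH3:8])[C:2](=[O:1])C1OCCO1`. Its nitrogen, N5, carries three groups: a methyl group, a silyl group with three hydrogens on silicon, and the carbonyl carbon C2. O1 is the carbonyl oxygen, and C2 is its one partner. The remaining substituent on C2 is a five-membered ring of two oxygens and three carbons. This ring is joined to C2 through the ring carbon that stands between its two oxygens, and that ring carbon bears one hydrogen.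

On the right stands a silyl imidate, `C/[N:5]=[C:2](/[O:1][SiH3:8])C1OCCO1`. Si8 is bonded to O1 here, and the new Si8-O1 bond gives O1 two partners, C2 and Si8. N5 also has two neighbours in this molecule, its methyl carbon and C2. N5-C2 rises to a double bond, and C2-O1 drops to a single bond. The drawing places the methyl group on N5 and the ring on the same side of the N5-C2 double bond, with O1 on the opposite side. Neither molecule carries a formal charge.

Reaction energies are differences between the reactant and the product, each at its lowest located minimum; the energies are electronic, in the gas phase; the geometries come from B3LYP-D3(BJ)/def2-SVP and stay the same at both levels. From M06-2X/def2-TZVP to ωB97M-V/def2-TZVP this step's reaction energy goes from 4.3 kcal/mol to 4.9 kcal/mol, a shift of +0.6 kcal/mol. Among the 198 steps counted for this class, the shift has its median at +0.9 kcal/mol; +0.5 kcal/mol to +1.4 kcal/mol holds eight of ten; this step, one of those counted, lies inside that span. On a further step of the class, add 0.9 kcal/mol to its reaction energy at M06-2X/def2-TZVP to estimate the one at ωB97M-V/def2-TZVP, usually to within 0.5 kcal/mol, that span's farthest reach from its median; the margin tells how well the one level can stand in for the other in this class, not how accurate either is. On this step: 4.3 kcal/mol plus 0.9 kcal/mol gives 5.2 kcal/mol, where ωB97M-V/def2-TZVP gives 4.9 kcal/mol; the difference, 0.3 kcal/mol, is inside the margin.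

How often such an estimate holds was counted on some computed cases of the class; for further cases it may hold less often.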